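What can the drawings settle before any energy is named? In `FC(F)[C:2]#[N+:6][S-:5].C[C:8](C)=[CH:7]CC#N>>C[C:8]1(C)[S:5][N:6]=[C:2](C(F)F)[C@H:7]1CC#N` the chain of C2, N6 and S5 meets the double bond between C7 and C8. C8 carries two methyl groups, and C7 carries a hydrogen and a cyanomethyl group. C2-C7 forms and S5-C8 forms, while C7-C8 drops to a single bond and C2-N6 drops to a double bond. The drawn product holds a five-membered ring. One thing differs between the two reactions: the group on C2, difluoromethyl in one member and ethyl in the other. It sits directly on an atom that gains a new bond.

What should such a group do? The forecaster reasoned that C2 would be the electrophilic end of the chain. The forecaster expected the difluoromethyl group to pull electron density from C2 and make the approach of C7 easier. An ethyl group should do the opposite and donate weakly, so the same approach should cost more. The forecaster concluded that the difluoromethyl member would have the lower barrier. One such group should open a real gap between the two barriers, and the forecaster judged that a figure could be named for it.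

Barriers are counted from the separated molecules; unless something else is named they are given in electronic energy, in the gas phase, at ωB97M-V/def2-TZVP//B3LYP-D3(BJ)/def2-SVP. The blind forecast that the difluoromethyl member would have the lower barrier holds: the barrier in electronic energy above the separated molecules at ωB97M-V/def2-TZVP//B3LYP-D3(BJ)/def2-SVP in the gas phase for the ethyl member, 11.6 kcal/mol, is higher than that for the difluoromethyl member, 6.9 kcal/mol. On the size of the gap, the blind forecast of 2.5 kcal/mol for the gap by which the difluoromethyl member would lie below the other, both barriers taken in electronic energy above the separated molecules at ωB97M-V/def2-TZVP//B3LYP-D3(BJ)/def2-SVP in the gas phase, came out 2.2 kcal/mol too small. In the calculation, the barrier in electronic energy above the separated molecules at ωB97M-V/def2-TZVP//B3LYP-D3(BJ)/def2-SVP in the gas phase of the ethyl member lies 4.7 kcal/mol above that of the difluoromethyl member.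

What has to be known next is how each transition state looks, bond by bond. The bond orders are of Wiberg's kind, in the IAO basis and the charges are IAO charges, at B3LYP-D3(BJ)/def2-SVP. Where on the path do the two saddle points stand? The transition state is early in both members. The varied group stands on C2, and the bond to ask about next is C2-C7. How far has it come, and what charges do C7 and C8 carry? The two members are about the same in the share of its change in bond order that C2-C7 has made, the charge on C7 and the charge on C8, all at the transition state.

The other new bond, S5-C8, does not touch C2. Does it show the same? The share of its change in bond order that S5-C8 has made at the transition state of the ethyl member, 28%, is larger than that at the transition state of the difluoromethyl member, 21%. How evenly do the two new bonds change in the ethyl member? C2-C7 and S5-C8 are about equally far along at the transition state of the ethyl member.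

What of the two ends of the chain? At the atom carrying the group, the charge on C2 at the transition state of the difluoromethyl member, 0.05 e, is more negative than that at the transition state of the ethyl member, 0.12 e. These transition-state charges do not bear out the forecaster's expectation that the difluoromethyl group would pull electron density from C2. At the other end, the charge on S5 at the transition state of the ethyl member, -0.01 e, is more negative than that at the transition state of the difluoromethyl member, 0.02 e.

Where does the step end? The reaction energy in electronic energy between the separate, relaxed molecules of the two sides at ωB97M-V/def2-TZVP//B3LYP-D3(BJ)/def2-SVP in the gas phase for the difluoromethyl member, -60.6 kcal/mol, is lower than that for the ethyl member, -49.3 kcal/mol.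

What remains is a second pair of barriers. Finally, the barrier in electronic energy above the separated molecules at B3LYP-D3(BJ)/def2-SVP in the gas phase for the difluoromethyl member, 0.2 kcal/mol, is lower than that for the ethyl member, 5.8 kcal/mol.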